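Two drawings to start from, each to be checked atom by atom: `C[C@]1(CO)[NH:1][CH2:8]1>>C[C@]1(CO)[NH2+:1][CH-:8]1` and `C[N:6](C)[C:2](C)(O)[C:9]#[N:7]>>C[N:6](C)[C:9]1=[N:7][C:2]1(C)O`. Which has the higher barrier, the hydrogen shift from carbon to nitrogen in the aziridine or the migration of the dimethylamino group that closes an azirine ring, and does the answer stay the same from electronic energy to free energy?

Start with the first reaction and take nothing from the arrow alone. The reactant `C[C@]1(CO)[NH:1][CH2:8]1` is a ring of three atoms: the nitrogen N1, the methylene carbon C8 and a quaternary carbon that carries a methyl group and a hydroxymethyl group. N1 bears one hydrogen of its own. C8 bears two, and one of them is H8. Two bonds change, and I can find no third. C8-H8 breaks. N1-H8 forms. H8 goes from one ring atom to its direct neighbour, and the ring bond between N1 and C8 is drawn on both sides of the arrow. The product `C[C@]1(CO)[NH2+:1][CH-:8]1` keeps the three-membered ring, the methyl group, the hydroxymethyl group and the stereocentre. What was not there at the start is a pair of formal charges: N1 holds two hydrogens and is drawn positive, C8 holds one hydrogen and is drawn negative. Now count the bonds to hydrogen in the reactant: three in the methyl group, two in the methylene of the hydroxymethyl group, one on its oxygen, one on N1, two on C8. The count is nine.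

Now the second reaction, with the same suspicion. The reactant `C[N:6](C)[C:2](C)(O)[C:9]#[N:7]` is an open chain. Its central carbon C2 carries four different groups: a methyl group, a hydroxyl group, the dimethylamino nitrogen N6 and the cyano group, whose carbon is C9 and whose nitrogen is N7. C2-N6 breaks. N6-C9 forms. The dimethylamino group ends up on the carbon next door. C2-N7 forms, and with it a ring closes through C2, C9 and N7. The triple bond of the cyano group is drawn as a double bond in the product, and the bond from C2 to C9 stands on both sides of the arrow. The product `C[N:6](C)[C:9]1=[N:7][C:2]1(C)O` is a three-membered ring of C2, C9 and N7 with a double bond inside it, an azirine; C2 still carries its methyl and hydroxyl groups, and C9 carries the dimethylamino group. No formal charge is drawn anywhere. At the saddle point the reacting atoms N6, C2, C9 and N7 form a ring of four atoms. The bonds to hydrogen in the reactant: six in the two methyl groups on N6, three in the methyl group on C2, one on the hydroxyl oxygen. The count is ten, and each of the ten is drawn unchanged in the product.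

Side by side, each molecule bears a hydroxyl group, a methyl group on a carbon that has no hydrogen, and an amine nitrogen, and each product has a three-membered ring with one nitrogen in it. There the likeness ends. The first reaction has its ring from the start and keeps its skeleton; the second reaction builds its ring and moves a whole group. The first reaction ends with formal charges, the second with none. The first reaction has a secondary amine, the second a tertiary amine and a cyano group. The differences are several.

Sorted by what takes part, in the first reaction a hydrogen is among the atoms whose bonds form or break, in the second reaction none is; both start from one molecule and end as one. Each barrier is counted from the minimum at the reactant end of the path; all stand at ωB97M-V/def2-TZVP on geometries from B3LYP-D3(BJ)/def2-SVP in the gas phase. Temperature 298.15 K; zero-point and thermal terms from a frequency calculation at B3LYP-D3(BJ)/def2-SVP. The barrier of the first reaction, kind by kind, in kcal/mol: 70.3 (electronic energy), 66.4 (with zero-point energy), 66.5 (enthalpy), 66.2 (free energy, harmonic, 1 atm), 66.2 (free energy, low modes after Grimme, 1 M). For the second reaction, in kcal/mol: 70.7 in electronic energy, 68.9 with zero-point energy, 68.8 as an enthalpy, 68.5 as a free energy (harmonic, 1 atm), 68.6 as a free energy (low modes after Grimme, 1 M). From 1 atm to 1 M neither free-energy barrier moves: in each reaction one species becomes one saddle point. The low modes' treatment after Grimme moves the first reaction's barrier by 0.0 and the second's by +0.1 kcal/mol in the last step, apart from the standard state.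

For the hydrogen shift set against the amino migration, in electronic energy the two barriers lie within 1.0 kcal/mol of each other; in free energy (low modes after Grimme, 1 M) the second reaction's is the higher by 2.4 kcal/mol. One drawing moves a hydrogen, the other moves carbon and nitrogen atoms, and adding zero-point energy moves the first reaction's barrier by -3.9 and the second reaction's by -1.8 kcal/mol: the first reaction's step is the lower by 2.1 kcal/mol. Hold the hydrogen counts from the drawings beside the computed spectrum: above 2,500 cm-1 the first reaction has nine modes in the reactant and eight at the saddle point, the second ten and ten; in both the first count equals the number of bonds to hydrogen atoms. C8-H8 is the bond to hydrogen that breaks in the aziridine, and of the two zero-point steps the modes above 2,500 cm-1 give -4.4 in the first reaction and -0.5 kcal/mol in the second, 3.9 kcal/mol apart, the lower in the first reaction; all other modes together give +0.5 in the first and -1.3 kcal/mol in the second. Other pairs of a hydrogen shift and a group migration have been counted too: as in 79 of 100 pairs of this kind, the reaction with a hydrogen among the atoms whose bonds form or break has the lower zero-point step. The modes above 2,500 cm-1 are the stretches of the bonds to hydrogen; in the first reaction the one such bond that breaks has no stretch of that kind at the saddle point: it has become the motion over the barrier, which carries no zero-point energy: so the first reaction's barrier with zero-point energy falls. For hydrogen shifts from carbon to nitrogen at large, the first reaction's zero-point step, -3.9 kcal/mol, lies between the first and the last tenth of the 624 reactions from one molecule, where a hydrogen goes from carbon to nitrogen: median -3.9, first and last tenth -4.9 and -3.1 kcal/mol. The migration of the dimethylamino group gets the same check: among the 2,894 reactions from one molecule with no hydrogen among the atoms whose bonds form or break, whose changing bonds close a ring of four, the zero-point step has a median of -1.9 and its first and last tenth at -3.3 and -0.8 kcal/mol: the second reaction's, -1.8 kcal/mol, lies between these two tenths.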